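`Cl[C:3]#[N+:4][N-:7]c1ccccc1.COC(=O)OC[C:1]#[CH:2]>>COC(=O)OC[c:1]1[c:3](Cl)[n:4][n:7](-c2ccccc2)[cH:2]1`

`c1ccc([N-:7][N+:4]#[CH:3])cc1.COC(=O)OC[C:1]#[CH:2]>>COC(=O)OC[c:1]1[cH:3][n:4][n:7](-c2ccccc2)[cH:2]1`

One class holds both reactions shown: taken from left to right as drawn, either one is a 1,3-dipolar cycloaddition of a nitrile imine to an alkyne.

The chloro member and the hydrogen member share one molecule on the left-hand side, an alkyne in which C2 carries a hydrogen atom and C1 a methylene group bonded to the oxygen of a methyl carbonate. They also share a phenyl group on N7 of the other molecule, where the chain C3, N4, N7 is drawn with a triple bond C3-N4, a positive formal charge on N4 and a negative formal charge on N7. Two molecules stand on the left-hand side of each reaction and one on the right-hand side: a pyrazole with a ring of five atoms, running C1, C3, N4, N7, C2 and closing back to C1. Two bonds form, C3-C1 and N7-C2, and these are the bonds that the left-hand side lacks. No bond between labelled atoms breaks. C3-N4 and C1-C2, triple bonds on the left-hand side, stand as ring bonds on the right-hand side, which has neither a triple bond nor a formal charge. The one group changed is the substituent on C3: the chloro member carries a chlorine atom there, the hydrogen member a hydrogen atom. On the left-hand side this group is bonded directly to C3, an atom of the triple bond to N4. On the right-hand side it sits on C3 as well, the ring carbon between C1 and N4, and so directly on an atom whose bonds change.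

The level B3LYP-D3(BJ)/def2-SVP and the gas phase are common to the four reaction energies; two reaction energies within 1.0 kcal/mol of each other are too close to call; otherwise the more negative one is named as the lower; reactants and products keep the structures optimised at B3LYP-D3(BJ)/def2-SVP, where their harmonic frequencies are computed as well; right-hand side less left-hand side, taken between the separate, relaxed molecules of the two sides: that is either member's reaction energy; in the free energies the temperature is 298.15 K and each molecule is an ideal gas at 1 atm; a product that is one molecule has less free motion than the two reactants had, and only the free energy counts that loss of entropy. In electronic energy the reaction energy of the chloro member is -118.2 kcal/mol and that of the hydrogen member -112.1 kcal/mol; the difference comes to 6.1 kcal/mol, and the lower value belongs to the chloro member. In free energy, -98.7 kcal/mol is computed as the reaction energy of the chloro member, -92.1 kcal/mol as that of the hydrogen member; the chloro member's reaction energy is the lower of the two, by 6.6 kcal/mol. The hydrogen member's reaction energy less the chloro member's equals the energy of an exchange on paper, in which the hydrogen member's reaction runs forwards and the chloro member's backwards. On going from electronic energy to free energy the reaction energy of the chloro member shifts by +19.5 kcal/mol, the one of the hydrogen member by +20.0 kcal/mol; the difference reads +6.1 kcal/mol in electronic energy and +6.6 kcal/mol in free energy and so changes by 0.5 kcal/mol. Within the class (114 counted pairs from 136 reactions), by size, reaction energies shift by 19.5 kcal/mol in the median and differences change by 0.4 kcal/mol; eight in ten differences change by no more than 1.0 kcal/mol; of 87 pairs with a lower member in electronic energy, that member is still the lower in free energy in 83, the other one in 1, and the call is too close in 3; that count includes this pair. Given a further pair from this class, the difference in electronic energy serves as the estimate in free energy, to within 1.0 kcal/mol eight times out of ten; of the 87 ranked pairs the ranking survives in 83; for a single reaction energy the median shift is 19.5 kcal/mol, two times the difference's 0.4 kcal/mol or more; the 1.0 kcal/mol reflects how the differences scatter, not how accurate the harmonic treatment is. In this pair the difference changes by 0.5 kcal/mol, within the rule's 1.0 kcal/mol; the ranking is the same both times: the chloro member lies lower in electronic energy and in free energy.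

How often such an estimate holds was counted on some computed cases of the class; for further cases it may hold less often.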